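How high is the barrier for the step that joins the ring nitrogen of the substrate to the chloroacetamide? I write the step down as drawn: `c1cc(C#N)cc2[C@@H]([C@H](O)C(Oc21)(C)C)[N:1]1CCC(CC1)=O.C([CH2:4][Cl:9])(=O)NC>>C1(=O)CC[N+:1]([C@H]2c3cc(C#N)ccc3OC(C)(C)[C@H]2O)(CC1)[CH2:4]C(=O)NC.[Cl-:9]`. What happens here is an SN2 attack on an alkyl halide by a tertiary amine.

Which bonds change? I read two. N1-C4 forms. C4-Cl9 breaks. Nothing else on the drawing changes its connections.

What sits on the reacting atoms? I take the substrate. It holds a six-membered ring with a ketone opposite the ring nitrogen. That nitrogen is N1. Two of its carbon neighbours are ring methylene groups. The third is a carbon bonded to a benzene ring and to a carbon that bears a hydroxyl group. The benzene ring carries a cyano group. Now the chloroacetamide. C4 is a methylene group. It bears Cl9 and the carbonyl carbon of the amide. In the product, N1 has four carbon neighbours and a formal positive charge, and Cl9 is a chloride ion.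

I need reference lengths for the two bonds. The bond that breaks gives me C4-Cl9 at 1.78 Å at the reactant end. The bond that forms gives me N1-C4 at 1.51 Å at the product end.

How long are both at the transition state? The computed structure has lengths of 1.98 Å for N1-C4 and 2.38 Å for C4-Cl9 at the saddle.

Lengths alone leave me one question short. I turn to bond orders, and I fix the terms: GFN2-xTB provided both the charges and the Wiberg bond orders. How far has each bond changed? The calculation shows an N1-C4 bond order of 0.42 at the saddle and a C4-Cl9 bond order of 0.42.

Which partner gives up electrons here? The substrate has given up charge at the saddle point, and the chloroacetamide has taken up charge at the transition state.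

I return to my opening question, the height. Energies and coordinates were obtained with OrbMol v2 (a neural network potential). I fix the terms again, this time for energies: the measure is gas-phase free energy (Grimme's treatment of low modes, 1 atm and 298 K), from the partners' complex, if nothing else is said. This step has a barrier that comes to 39.5 kcal/mol. A single initial conformer underlies the barrier. The potential was built to copy ωB97M-V in def2-TZVPD.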